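`[H]/N=[C:2](\C)[NH:7][C:1](=O)[CH:4]=C`

The bonds to be made and broken among C1, C2, C4 and N7 can be read from the drawn reaction `[H]/N=[C:2](\C)[NH:7][C:1](=O)[CH:4]=C>>[H]/N=[C:2](\C)[CH:4]=C.O=[C:1]=[NH:7]`. The steps of one class all share one pattern of changing bonds between the same elements; in this step a carbon-carbon bond forms, a carbon-carbon bond breaks, a carbon-nitrogen bond breaks and a carbon-nitrogen single bond becomes a double bond; the members are steps that start from one molecule, taken from two public data sets and computed anew. In the steps of one class the same bonds change and the same ones share an atom; the members have at most 10 non-hydrogen atoms. The reactant is a single open-chain molecule with no formal charges, in which N7, bearing one hydrogen, links two carbons. On one side stands C2, which carries a methyl group and a double bond to a nitrogen bearing a hydrogen. On the other side stands C1, a carbonyl carbon, whose third neighbour is C4. C4 bears one hydrogen and a double bond to a terminal methylene group. C2 and C4 share no bond in the reactant: the chain through N7 and C1 lies between them. In the step, C2-C4 forms, C1-C4 breaks and N7-C2 breaks, while N7-C1 rises to a double bond. At the saddle point, C1, C2, C4 and N7 form a ring of four atoms. One molecule gives two. In `[H]/N=[C:2](\C)[CH:4]=C`, C2 now bears C4 in place of N7, and the new C2-C4 bond links the carbon-nitrogen double bond to the carbon-carbon double bond. In `O=[C:1]=[NH:7]`, which is isocyanic acid, C1 now bears only the oxygen and N7, each through a double bond. The two barriers are taken from the minimum at the reactant end of the path; one level serves throughout, B3LYP-D3(BJ)/def2-SVP, for geometries and harmonic frequencies too; free energies are for an ideal gas at 1 atm, 298.15 K; in this class one molecule passes through the saddle point. To reach a free energy of activation the electronic barrier is corrected for zero-point energy, for thermal enthalpy and, through minus the temperature times its change, for entropy. -3.0 kcal/mol: that is the correction of this step, whose barrier is 86.5 kcal/mol in electronic energy and 83.5 kcal/mol in free energy. Among 151 steps of this class the correction runs from -4.1 kcal/mol to -1.5 kcal/mol in four cases of five, with -3.0 kcal/mol as its median; the step told here lies inside that range. To estimate a further step of this class, take 3.0 kcal/mol off its electronic barrier and expect to be within 1.5 kcal/mol, as for at least four in five counted steps. Applied here the rule yields 83.5 kcal/mol, the calculation 83.5 kcal/mol; that leaves 0.0 kcal/mol, which is inside the margin.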